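How high is the barrier for this molecule, and what does its transition state look like? Begin where a forecaster would begin: with the structures, the bonds that change, the level and the medium, and with no number of the calculation in sight. The step is drawn like this: `CO/[C:6]([CH:5]=[CH2:9])=[CH:1]\COC/[CH:2]=[CH:7]/OC>>CO[C:6]1=[CH:5][CH2:9][C@@H:7](OC)[C@@H:2]2COC[C@@H:1]12`. The step drawn here, read from left to right, is an intramolecular Diels-Alder reaction.

Read the left side with me. C9 and C5 share a double bond, C6 and C1 share another, and C5 is joined to C6, which gives a diene with a methoxy group on C6. A further double bond joins C2 and C7, and C7 carries a methoxy group too. A link of three atoms, carbon, oxygen, carbon, ties C1 to C2. C9-C7 and C1-C2 form in this step. C5-C6 rises to a double bond, while C9-C5, C6-C1 and C7-C2 each drop to a single bond. The drawn product holds a six-membered carbon ring fused to a five-membered ring with one oxygen.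

The forecaster reasoned that the methoxy group on C6 made C1 the electron-rich end of the diene. It reasoned that the methoxy group on C7 made C2 the electron-rich carbon of the other double bond. It argued that the tether forced these two nucleophilic ends together. In the forecaster's view neither the normal nor the inverse polarization was well matched. The forecaster expected scant help from charge transfer and a barrier raised by that mismatch. It expected that holding both partners in one molecule would moderate that barrier. The forecaster reasoned that the short link would hold C1 and C2 close. C1-C2 should be the shorter forming bond at the transition state, and C9-C7 should stay longer. It judged that the transition state should be central, roughly midway in bond development.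

Now for the calculation: energies are given in free energy (low modes after Grimme, 1 atm) at ωB97M-V/def2-TZVP//B3LYP-D3(BJ)/def2-SVP in the gas phase, unless something else is named, and a barrier is counted from the minimum at the reactant end of the path. Starting with the height of the climb, on the geometries optimised at B3LYP-D3(BJ)/def2-SVP, the saddle point's and those of the minima on both sides, the barrier in free energy (low modes after Grimme, 1 atm) above the minimum at the reactant end of the path in the gas phase comes to 29.2 kcal/mol at B3LYP-D3(BJ)/def2-SVP, 29.7 kcal/mol at B3LYP-D3(BJ)/6-31G(d), 31.3 kcal/mol at B3LYP-D3(BJ)/def2-TZVP, 35.3 kcal/mol at ωB97X-D/6-311+G(d,p) and 34.8 kcal/mol at ωB97M-V/def2-TZVP. The blind forecast of 29.0 kcal/mol for the barrier in free energy (low modes after Grimme, 1 atm) above the minimum at the reactant end of the path at ωB97M-V/def2-TZVP//B3LYP-D3(BJ)/def2-SVP in the gas phase lies 5.8 kcal/mol under the calculated value. Past the saddle point comes a -30.7 kcal/mol reaction energy in free energy (low modes after Grimme, 1 atm) between the minima at the two ends of the path at ωB97M-V/def2-TZVP//B3LYP-D3(BJ)/def2-SVP in the gas phase. As for the course of the path, the path runs in one stage.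

Look next at the saddle point itself, where the calculation has C9-C7 at 2.32 Å at the transition state. The forecast of 2.35 Å for C9-C7 is 0.03 Å longer than the calculated value and counts as a hit. On the other side of the forming ring the optimised structure has C1-C2 at 2.16 Å. The forecast of 2.15 Å for C1-C2 is 0.01 Å shorter than the calculated value and counts as a hit. Set side by side, C9-C7 at the transition state, 2.32 Å, is longer than C1-C2, 2.16 Å. The product end has C9-C7 at 1.55 Å at the product end of the path and C1-C2 at 1.53 Å.

For the electronic side, charges are IAO charges and bond orders are Wiberg bond orders in the IAO basis, at B3LYP-D3(BJ)/def2-SVP. The bond order of C9-C7 at the transition state, 0.33, and that of C1-C2, 0.37, are about the same. Within the diene the calculation has a bond order of 1.32 for C5-C6 at the transition state, a bond order of 1.53 for C9-C5 and a bond order of 1.39 for C6-C1. The remaining double bond stands at a bond order of 1.43 for C7-C2. Now the progress along the path: C9-C7 has covered 34% of the way to its product bond order, and C1-C2 has covered 38% of the way to its product bond order. The two forming bonds have made 36% of their change in bond order on average, with a synchronicity of 0.94 at the transition state. The blind forecast that the transition state would be central does not hold: this is an early transition state.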